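`C[N:4](C)C.CO[CH2:6][Br:3]`

C6 in `CO[CH2:6][Br:3]` is a methylene carbon bound to Br3 and to the oxygen of a methoxy group. N4 in `CN(C)C` bears three methyl groups and no hydrogen. The step as drawn is `C[N:4](C)C.CO[CH2:6][Br:3]>>CO[CH2:6][N+:4](C)(C)C.[Br-:3]`. The step drawn here, read from left to right, is a Menshutkin reaction (an amine with an alkyl halide). The bond N4-C6 forms and the bond C6-Br3 breaks, so two neutral molecules on the left become a cation and a bromide anion on the right. N4 then carries four carbon substituents and a formal positive charge.

The forecaster reasoned that the oxygen lone pairs would help C6 as that carbon grew short of electrons. Bromide should also be a very good leaving group. The forecaster expected a barrier beneath that of a plain primary bromide. For the overall energy, the polar medium should stabilise the two separated ions. The forecaster thought that the new carbon-nitrogen bond would be stronger than the carbon-bromine bond lost. The forecaster concluded that the step would run downhill.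

One saddle point stands behind every barrier quoted below, and the numbers differ by the kind of energy and by the place from which the count starts. What follows is electronic energy at ωB97M-V/def2-TZVP on geometries from B3LYP-D3(BJ)/ma-def2-SVP (with p functions on hydrogen) in a conductor-like polarizable continuum model of acetonitrile wherever nothing else is named, with each barrier counted from the separated molecules; the geometries were optimised in that medium too. How high, then, is the climb? The calculation finds a 2.1 kcal/mol barrier in electronic energy above the separated molecules at ωB97M-V/def2-TZVP//B3LYP-D3(BJ)/ma-def2-SVP (with p functions on hydrogen) in a conductor-like polarizable continuum model of acetonitrile. The blind forecast of 8.0 kcal/mol for the barrier in electronic energy above the separated molecules at ωB97M-V/def2-TZVP//B3LYP-D3(BJ)/ma-def2-SVP (with p functions on hydrogen) in a conductor-like polarizable continuum model of acetonitrile came out 5.9 kcal/mol too high.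

The kind of energy comes up for discussion now. Including zero-point energy, the count comes to a 2.6 kcal/mol barrier in electronic energy with zero-point energy above the separated molecules at ωB97M-V/def2-TZVP//B3LYP-D3(BJ)/ma-def2-SVP (with p functions on hydrogen) in a conductor-like polarizable continuum model of acetonitrile. Enthalpy brings a 2.9 kcal/mol barrier in enthalpy above the separated molecules at ωB97M-V/def2-TZVP//B3LYP-D3(BJ)/ma-def2-SVP (with p functions on hydrogen) in a conductor-like polarizable continuum model of acetonitrile. Free energy then yields a 12.3 kcal/mol barrier in free energy (harmonic, 1 atm) above the separated molecules at ωB97M-V/def2-TZVP//B3LYP-D3(BJ)/ma-def2-SVP (with p functions on hydrogen) in a conductor-like polarizable continuum model of acetonitrile. The treatment of low modes after Grimme gives each vibration an entropy between that of a harmonic oscillator and that of a free rotor, closer to the rotor the softer the vibration, while zero-point energy and enthalpy stay harmonic. With that treatment the calculation arrives at a 13.5 kcal/mol barrier in free energy (low modes after Grimme, 1 atm) above the separated molecules at ωB97M-V/def2-TZVP//B3LYP-D3(BJ)/ma-def2-SVP (with p functions on hydrogen) in a conductor-like polarizable continuum model of acetonitrile. The standard state comes next. In the harmonic treatment the other standard state gives a 10.4 kcal/mol barrier in free energy (harmonic, 1 M) above the separated molecules at ωB97M-V/def2-TZVP//B3LYP-D3(BJ)/ma-def2-SVP (with p functions on hydrogen) in a conductor-like polarizable continuum model of acetonitrile. The low-mode treatment on that standard state gives an 11.6 kcal/mol barrier in free energy (low modes after Grimme, 1 M) above the separated molecules at ωB97M-V/def2-TZVP//B3LYP-D3(BJ)/ma-def2-SVP (with p functions on hydrogen) in a conductor-like polarizable continuum model of acetonitrile.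

All of these barriers start from the separated molecules. What happens if the count starts elsewhere? The reactant end of the path is a minimum of its own, the complex of the two partners. From that complex the electronic count yields a 5.3 kcal/mol barrier in electronic energy above the complex of the two partners at ωB97M-V/def2-TZVP//B3LYP-D3(BJ)/ma-def2-SVP (with p functions on hydrogen) in a conductor-like polarizable continuum model of acetonitrile. The harmonic free-energy count yields a 6.2 kcal/mol barrier in free energy (harmonic, 1 M) above the complex of the two partners at ωB97M-V/def2-TZVP//B3LYP-D3(BJ)/ma-def2-SVP (with p functions on hydrogen) in a conductor-like polarizable continuum model of acetonitrile. The treatment of low modes gives a 5.5 kcal/mol barrier in free energy (low modes after Grimme, 1 M) above the complex of the two partners at ωB97M-V/def2-TZVP//B3LYP-D3(BJ)/ma-def2-SVP (with p functions on hydrogen) in a conductor-like polarizable continuum model of acetonitrile.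

Now the distance between the two zeros. Counted from the complex of the two partners the barrier in electronic energy at B3LYP-D3(BJ)/ma-def2-SVP (with p functions on hydrogen) in a conductor-like polarizable continuum model of acetonitrile is 4.3 kcal/mol higher than counted from the separated molecules. Keep basis-set superposition in mind: with a double-zeta basis, partners that sit close use each other's basis functions, so the complex and the saddle point both come out a few kcal/mol too low relative to the separated molecules.

Where does the step lead? The path ends on a reaction energy in electronic energy between the minima at the two ends of the path at ωB97M-V/def2-TZVP//B3LYP-D3(BJ)/ma-def2-SVP (with p functions on hydrogen) in a conductor-like polarizable continuum model of acetonitrile that comes to -27.5 kcal/mol. The path also has a reaction energy in electronic energy between the minima at the two ends of the path at B3LYP-D3(BJ)/ma-def2-SVP (with p functions on hydrogen) in a conductor-like polarizable continuum model of acetonitrile that comes to -26.3 kcal/mol. The two sides reach a reaction energy in electronic energy between the separate, relaxed molecules of the two sides at ωB97M-V/def2-TZVP//B3LYP-D3(BJ)/ma-def2-SVP (with p functions on hydrogen) in a conductor-like polarizable continuum model of acetonitrile that comes to -24.6 kcal/mol. The blind forecast of -10.0 kcal/mol for the reaction energy in electronic energy between the separate, relaxed molecules of the two sides at ωB97M-V/def2-TZVP//B3LYP-D3(BJ)/ma-def2-SVP (with p functions on hydrogen) in a conductor-like polarizable continuum model of acetonitrile came out 14.6 kcal/mol too high.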